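I start at the reactant end of the path, where every bond stands as drawn on the left. The reaction is `CC(=O)/[CH:4]=[N+:1](/C)[O-:6].c1ccc([C:3]#[CH:5])nc1>>CC(=O)[C@@H:4]1[N:1](C)[O:6][C:3](c2ccccn2)=[CH:5]1`. As drawn, from left to right, this step is a 1,3-dipolar cycloaddition of a nitrone to an alkyne.

I take the nitrone `CC(=O)/[CH:4]=[N+:1](/C)[O-:6]`. C4 carries one hydrogen and a carbonyl group, and it is double-bonded to N1. N1 carries a methyl group and O6. The formal plus charge sits on N1 and the formal minus charge on O6. So C4, N1 and O6 make a chain of three atoms.

Now the alkyne `c1ccc([C:3]#[CH:5])nc1`. C3 and C5 share the triple bond. C5 is the end of the alkyne and carries one hydrogen. C3 carries the pyridine ring, joined through the ring carbon next to the ring nitrogen.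

Now the right side. C4-C5 forms. O6-C3 forms. That makes two new bonds. The product as drawn has a ring of five atoms. C4-N1 drops to a single bond. C5-C3 is drawn triple on the left and double on the right. The methyl group stays on N1, and the pyridine ring stays on C3. That much I can read from the drawing. It leaves open where the transition state lies and how the two new bonds share out the path.

I need one scale for energies and one for bonds. What follows is electronic energy at B3LYP-D3(BJ)/def2-SVP in the gas phase, with each barrier counted from the complex of the two partners, wherever nothing else is named. The bond orders are of Wiberg's kind, in the IAO basis and the charges are IAO charges.

I look at C4 and C5, then at O6 and C3. The point at 4% of the stretch of the path in which the bonds change has an electronic energy at B3LYP-D3(BJ)/def2-SVP in the gas phase of 8.9 kcal/mol above the complex of the two partners, with 2.54 Å for C4-C5 (bond order 0.07), 2.54 Å for O6-C3 (0.06).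

Where does the transition state lie? Early or late is judged here by the bond orders: on average the two forming bonds have come 32% of their way at the transition state (early under 40%, late over 60%), which makes it early; the place on the way, in per cent of the stretch, is a second measure. On that second measure, 36% of the stretch of the path in which the bonds change lies before the transition state.

Which of the two new bonds has come further there? C4-C5 is further along than O6-C3 at the transition state.

How high is the transition state? In the calculation the climb comes out as a barrier of 16.9 kcal/mol in electronic energy above the complex of the two partners at B3LYP-D3(BJ)/def2-SVP in the gas phase. Right beside it stands a barrier of 18.3 kcal/mol in electronic energy above the complex of the two partners at ωB97M-V/def2-TZVP//B3LYP-D3(BJ)/def2-SVP in the gas phase.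

I look at C4-C5 and O6-C3 once more. The point at 51% of the stretch of the path in which the bonds change has an electronic energy at B3LYP-D3(BJ)/def2-SVP in the gas phase of 12.5 kcal/mol above the complex of the two partners, with 1.83 Å for C4-C5 (bond order 0.66), 2.11 Å for O6-C3 (0.41). At 51% of that stretch the path is not yet at its end: the energy there lies 49.8 kcal/mol above the minimum at the product end of the path. The calculation gives the step a reaction energy of -37.3 kcal/mol in electronic energy between the minima at the two ends of the path at B3LYP-D3(BJ)/def2-SVP in the gas phase.

Do the two new bonds change together or one after the other? Along the path O6-C3 lags behind C4-C5. I pin that down bond by bond. C4-C5 has made half of its change by 42% of the stretch of the path in which the bonds change, and O6-C3 has made half of its change by 63% of that stretch. Along the path the bonds change in one stage.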